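Here is the problem as it is set. You are given the step `C[C:2]1(C)[O:7][C:9]1(O)[C:5]#N>>C[C:2](C)([C:5]#N)[C:9](O)=[O:7]`, in which one molecule rearranges to one molecule. How high is the barrier, and what is the reaction energy? The convention for the answer is this: unless something else is named, an energy here is an electronic energy at B3LYP-D3/TZVP in the gas phase, and a barrier is counted from the reactant as the data set optimised it on its own. The energies are the RGD1 data set's own, at B3LYP-D3/TZVP; the set assigned the saddle point to this reaction with a trained classifier and reports no path followed from it at a DFT level; bond orders and charges are ours, at B3LYP-D3(BJ)/def2-SVP on the data set's geometries. The data set lists this step in the opposite direction: the side told here as the reactant is the one that it lists as the product, and the barrier told here is counted from the data set's own energies of the saddle point and of that side.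

Now the solution, and you begin with the drawn structures. The reactant `C[C:2]1(C)[O:7][C:9]1(O)[C:5]#N` holds a ring of three atoms: C2, O7 and C9. C2 carries two methyl groups. C9 carries a hydroxyl group and the cyano group, which is attached through C5. The product `C[C:2](C)([C:5]#N)[C:9](=[O:7])O` has no ring. What has to change? C2-O7 breaks, C9-C5 breaks, and C2-C5 forms. In the drawn product, C9-O7 rises to a double bond, so C9 becomes the carbon of a carboxylic acid group. The cyano group stands on C9 in the reactant and on C2 in the product. Which atoms make up the reacting ring at the saddle point? Count them: C2, O7, C9 and C5, a ring of four atoms.

What would you expect from the structures alone? A forecaster who saw no number reasoned as follows. The forecaster thought that the two methyl groups should stabilise positive character on C2 as the carbon-oxygen bond lengthens. It reasoned that the hydroxyl group should make C9 willing to release the cyano group. The forecaster judged the cyano group a poor migrating group, and it thought that its carbon would be reluctant to bridge. It reasoned that opening the small ring should cut the cost, but it expected charge separation with no solvent around to keep the barrier up. For the geometry, the forecaster pictured C5 bridging between C9 and C2, and it pictured the new bond as still long. The forecaster expected C2-O7 to be stretched but not severed, since it thought the ring opening would run slightly ahead of the migration.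

How does the saddle point look? The calculation gives C9-C5 at 1.63 Å and C2-O7 at 2.37 Å and C2-C5 at 2.24 Å at the transition state. On the ring bond to oxygen: the forecast of 2.15 Å for C2-O7 came out 0.22 Å too short. On the new carbon-carbon bond: the forecast of 2.05 Å for C2-C5 came out 0.19 Å too short.

How far has each bond changed in that one picture? A word on the measure: charges are IAO charges and bond orders are Wiberg bond orders in the IAO basis, at B3LYP-D3(BJ)/def2-SVP on the data set's geometries. On the three bonds in turn: C2-O7 stands at 87% of its change in bond order at the transition state, C9-C5 stands at 29% of its change in bond order, and C2-C5 stands at 13% of its change in bond order. Where does the oxygen stand towards C9? The calculation gives a C9-O7 bond order of 1.38. Is there charge on the two atoms of the opened bond? The calculation finds a charge of 0.30 e on C2 and a charge of -0.63 e on O7. As for the position of the saddle point between the two sides, this is a central transition state.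

Now the question you were asked: how high? The calculation gives a barrier in electronic energy at B3LYP-D3/TZVP in the gas phase (above the reactant as the data set optimised it on its own) that comes to 46.9 kcal/mol. On the height of the barrier: the blind forecast of 33.0 kcal/mol for the barrier in electronic energy at B3LYP-D3/TZVP in the gas phase (above the reactant as the data set optimised it on its own) came out 13.9 kcal/mol too low.

And the two sides against each other? The calculation gives a reaction energy of -39.2 kcal/mol in electronic energy at B3LYP-D3/TZVP in the gas phase (between the molecules of the two sides, each as the data set optimised it on its own). For the way back it gives a reverse barrier of 86.1 kcal/mol in electronic energy at B3LYP-D3/TZVP in the gas phase (above the product as the data set optimised it on its own).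

In short: a barrier of 46.9 kcal/mol in electronic energy at B3LYP-D3/TZVP in the gas phase (above the reactant as the data set optimised it on its own); a reaction energy of -39.2 kcal/mol in electronic energy at B3LYP-D3/TZVP in the gas phase (between the molecules of the two sides, each as the data set optimised it on its own).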